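The azimine `C/[N:6]=[N+:5](\C)[N-:9]C1CC1` carries a methyl group on N6, a methyl group on N5 and a cyclopropyl group on N9, the alkyne `FC(F)(F)[C:2]#[CH:7]` carries a trifluoromethyl group on C2 and a hydrogen on C7, and the product as drawn is `C[N:6]1[N:5](C)[N:9](C2CC2)[C:2](C(F)(F)F)=[CH:7]1`. The step drawn here, read from left to right, is a 1,3-dipolar cycloaddition of an azimine to an alkyne. The azimine is a chain of three nitrogens, N6, N5 and N9. N6 is double-bonded to N5, and N5 is singly bonded to N9. N5 bears the formal plus charge and N9 the formal minus charge. The cyclopropyl ring hangs on N9 through one of its three carbons and stands unchanged in the product. The alkyne is a terminal one, with C2 and C7 joined by a triple bond. The two carbons of the alkyne and the two end nitrogens of the chain are the atoms that pair up. N6 meets C7, so the nitrogen with the methyl group is joined to the carbon with the hydrogen. N9 meets C2, so the nitrogen with the cyclopropyl group is joined to the carbon with the trifluoromethyl group. Two bonds form, N6-C7 and N9-C2. N6-N5 drops to a single bond. C7-C2 drops to a double bond. N5-N9 is drawn as a single bond on both sides. What is new in the product is a neutral ring of five atoms, N6, N5, N9, C2 and C7, with no formal charge left on N5 or N9 and with three single bonds on each of the three nitrogens. On geometries from B3LYP-D3(BJ)/def2-SVP throughout: electronic energies in the gas phase, with barriers from the complex of the two partners. From the separated molecules this step's barrier at B3LYP-D3(BJ)/def2-SVP reads -1.6 kcal/mol: the minus sign means that the saddle point lies below them; they first bind to a complex 10.5 kcal/mol below them, and from that complex the barriers here are counted. The depth of the complex is no sharp number here: in a double-zeta basis close partners borrow each other's basis functions, and that lowers both the complex and the transition state by a few kcal/mol against the separated molecules. 8.9 kcal/mol at B3LYP-D3(BJ)/def2-SVP, 11.1 kcal/mol at B3LYP-D3(BJ)/def2-TZVP: this step's barrier moves by +2.2 kcal/mol between the two. In its class, 304 steps computed alike, the same change comes to +2.2 kcal/mol in the median and to between +1.6 kcal/mol and +2.8 kcal/mol in eight of ten: this step lies inside that span. For a next step of this class computed alike: add the class's median to the barrier at B3LYP-D3(BJ)/def2-SVP and allow for 0.6 kcal/mol: in eight of ten or more of these steps the sum lay that near the barrier at B3LYP-D3(BJ)/def2-TZVP. For this step the sum is 11.1 kcal/mol and the barrier at B3LYP-D3(BJ)/def2-TZVP 11.1 kcal/mol: 0.0 kcal/mol apart, within the allowance; taken as it is, the barrier at B3LYP-D3(BJ)/def2-SVP misses that at B3LYP-D3(BJ)/def2-TZVP by 2.2 kcal/mol; this step is itself among the 304 steps counted.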